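I start from the bonds to be made and broken in `COc1ccc([C:6]2=[CH:5][C@H:9](C)[O:8]2)cc1>>COc1ccc([C:6](/[CH:5]=[CH:9]/C)=[O:8])cc1`. O8-C9 breaks. O8-C6 rises to a double bond. C5-C9 rises to a double bond. C6-C5 drops to a single bond. The drawn ring has four atoms: C6, C5, C9 and O8. The aryl ring with its methoxy group stands on C6, and the methyl group stands on C9. The step drawn here, read from left to right, is a four-electron ring opening of a 2H-oxete.

I fix the structures now. The saddle point and the minima on both sides were optimised at B3LYP-D3(BJ)/def2-SVP in the gas phase. Every other level here is a single point on those structures. So I have three questions. How high is the barrier at the geometry's own level? What does each other level give? How far from the geometry's own number does each one stand?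

I take the energy convention now: unless something else is named, an energy here is an electronic energy at B3LYP-D3(BJ)/def2-SVP in the gas phase, and a barrier is counted from the reactant at its lowest located minimum. The geometry's own level gives a 22.7 kcal/mol barrier in electronic energy above the reactant at its lowest located minimum at B3LYP-D3(BJ)/def2-SVP in the gas phase. I go through the others by name. A sibling of that level returns a 23.1 kcal/mol barrier in electronic energy above the reactant at its lowest located minimum at B3LYP/def2-SVP//B3LYP-D3(BJ)/def2-SVP in the gas phase. Another name on the same basis set returns a 26.1 kcal/mol barrier in electronic energy above the reactant at its lowest located minimum at PBE0-D3(BJ)/def2-SVP//B3LYP-D3(BJ)/def2-SVP in the gas phase. A new name and a new basis set give a 27.7 kcal/mol barrier in electronic energy above the reactant at its lowest located minimum at M06-2X/6-311+G(d,p)//B3LYP-D3(BJ)/def2-SVP in the gas phase. Two single points remain, one name on two basis sets. The first gives a 25.0 kcal/mol barrier in electronic energy above the reactant at its lowest located minimum at ωB97X-D/6-311+G(d,p)//B3LYP-D3(BJ)/def2-SVP in the gas phase. The second gives a 25.5 kcal/mol barrier in electronic energy above the reactant at its lowest located minimum at ωB97X-D/def2-TZVP//B3LYP-D3(BJ)/def2-SVP in the gas phase.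

Now the other end of the step. What separates the oxete from the open ketone? I keep the same order. The geometry's own level has a reaction energy in electronic energy between the separate, relaxed molecules of the two sides at B3LYP-D3(BJ)/def2-SVP in the gas phase that comes to -27.3 kcal/mol. Its sibling has a reaction energy in electronic energy between the separate, relaxed molecules of the two sides at B3LYP/def2-SVP//B3LYP-D3(BJ)/def2-SVP in the gas phase that comes to -26.7 kcal/mol. The next name has a reaction energy in electronic energy between the separate, relaxed molecules of the two sides at PBE0-D3(BJ)/def2-SVP//B3LYP-D3(BJ)/def2-SVP in the gas phase that comes to -22.7 kcal/mol. The new name and basis set have a reaction energy in electronic energy between the separate, relaxed molecules of the two sides at M06-2X/6-311+G(d,p)//B3LYP-D3(BJ)/def2-SVP in the gas phase that comes to -23.6 kcal/mol. The last pair has a reaction energy in electronic energy between the separate, relaxed molecules of the two sides at ωB97X-D/6-311+G(d,p)//B3LYP-D3(BJ)/def2-SVP in the gas phase that comes to -24.8 kcal/mol, and then a reaction energy in electronic energy between the separate, relaxed molecules of the two sides at ωB97X-D/def2-TZVP//B3LYP-D3(BJ)/def2-SVP in the gas phase that comes to -24.0 kcal/mol.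

That leaves the third question, and I answer it level by level, in the same order. For the sibling, in electronic energy in the gas phase, the change from B3LYP-D3(BJ)/def2-SVP to B3LYP/def2-SVP//B3LYP-D3(BJ)/def2-SVP moves the barrier, counted from the reactant at its lowest located minimum, by 0.5 kcal/mol, which counts as about the same. For the next name, in electronic energy in the gas phase, the change from B3LYP-D3(BJ)/def2-SVP to PBE0-D3(BJ)/def2-SVP//B3LYP-D3(BJ)/def2-SVP raises the barrier, counted from the reactant at its lowest located minimum, by 3.4 kcal/mol. For the new name and basis set, in electronic energy in the gas phase, the change from B3LYP-D3(BJ)/def2-SVP to M06-2X/6-311+G(d,p)//B3LYP-D3(BJ)/def2-SVP raises the barrier, counted from the reactant at its lowest located minimum, by 5.0 kcal/mol. For the first of the pair, in electronic energy in the gas phase, the change from B3LYP-D3(BJ)/def2-SVP to ωB97X-D/6-311+G(d,p)//B3LYP-D3(BJ)/def2-SVP raises the barrier, counted from the reactant at its lowest located minimum, by 2.3 kcal/mol. For the second of the pair, in electronic energy in the gas phase, the change from B3LYP-D3(BJ)/def2-SVP to ωB97X-D/def2-TZVP//B3LYP-D3(BJ)/def2-SVP raises the barrier, counted from the reactant at its lowest located minimum, by 2.8 kcal/mol.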